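`Br/[CH:4]=[CH:1]/[CH:3]=[CH2:6].CC(=O)OC[CH:5]=[O:2]`

Bromine sits on C4 at one end of the diene, a methylene end stands at C6, and the acetoxymethyl group sits on C5, the aldehyde carbon, which is joined to the oxygen O2: `Br/[CH:4]=[CH:1]/[CH:3]=[CH2:6].CC(=O)OC[CH:5]=[O:2]>>CC(=O)OC[C@H:5]1[CH2:6][CH:3]=[CH:1][C@@H:4](Br)[O:2]1`.

Which bonds must change? Two new bonds are drawn: C6-C5 forms and C4-O2 forms. C5-O2 drops to a single bond, C6-C3 drops to a single bond, C1-C4 drops to a single bond, and C3-C1 rises to a double bond. The product as drawn has a six-membered ring of O2, C4, C1, C3, C6 and C5, with bromine and the acetoxymethyl group on the two ring carbons that flank the oxygen.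

As drawn, from left to right, this step is a hetero-Diels-Alder reaction of a diene with a heterodienophile.

Where do the geometries come from? The saddle point and the minima on both sides were optimised at B3LYP-D3(BJ)/def2-SVP. The reacting atoms form a six-membered ring at that saddle point, which is endo with the acetoxymethyl group as the reference group. Every other level here is a single point on those geometries.

How high is the barrier, then, at each level? Energies are given in electronic energy at B3LYP-D3(BJ)/def2-SVP in the gas phase and a barrier is counted from the separated molecules, unless something else is named. The geometry's own level carries a barrier of 17.1 kcal/mol in electronic energy above the separated molecules at B3LYP-D3(BJ)/def2-SVP in the gas phase. Changing the basis set alone leads to a barrier of 20.7 kcal/mol in electronic energy above the separated molecules at B3LYP-D3(BJ)/def2-TZVP//B3LYP-D3(BJ)/def2-SVP in the gas phase. A change of functional on that basis set brings a barrier of 23.0 kcal/mol in electronic energy above the separated molecules at M06-2X/def2-TZVP//B3LYP-D3(BJ)/def2-SVP in the gas phase. Back on the basis set of the geometry, a third functional yields a barrier of 15.2 kcal/mol in electronic energy above the separated molecules at PBE0-D3(BJ)/def2-SVP//B3LYP-D3(BJ)/def2-SVP in the gas phase.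

What separates the two sides of the step? The geometry's own level has a -33.4 kcal/mol reaction energy in electronic energy between the separate, relaxed molecules of the two sides at B3LYP-D3(BJ)/def2-SVP in the gas phase. The changed basis set comes with a -26.5 kcal/mol reaction energy in electronic energy between the separate, relaxed molecules of the two sides at B3LYP-D3(BJ)/def2-TZVP//B3LYP-D3(BJ)/def2-SVP in the gas phase. The second functional stands at a -32.2 kcal/mol reaction energy in electronic energy between the separate, relaxed molecules of the two sides at M06-2X/def2-TZVP//B3LYP-D3(BJ)/def2-SVP in the gas phase. The third functional, on the basis set of the geometry, arrives at a -40.4 kcal/mol reaction energy in electronic energy between the separate, relaxed molecules of the two sides at PBE0-D3(BJ)/def2-SVP//B3LYP-D3(BJ)/def2-SVP in the gas phase.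

By how much, and in which direction, does each barrier differ from the one at the geometry's own level? Taking the levels in the same order, the changed basis set comes first: set against B3LYP-D3(BJ)/def2-SVP, B3LYP-D3(BJ)/def2-TZVP//B3LYP-D3(BJ)/def2-SVP raises the barrier, counted from the separated molecules, by 3.6 kcal/mol; both barriers are in electronic energy in the gas phase. For the second functional, set against B3LYP-D3(BJ)/def2-SVP, M06-2X/def2-TZVP//B3LYP-D3(BJ)/def2-SVP raises the barrier, counted from the separated molecules, by 5.9 kcal/mol; both barriers are in electronic energy in the gas phase. For the third functional, set against B3LYP-D3(BJ)/def2-SVP, PBE0-D3(BJ)/def2-SVP//B3LYP-D3(BJ)/def2-SVP lowers the barrier, counted from the separated molecules, by 1.9 kcal/mol; both barriers are in electronic energy in the gas phase.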